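`C[C:2](C)=[N+:5]=[N-:6].C/[CH:8]=[CH:1]/C>>C[C:2]1(C)[N:5]=[N:6][C@H:1](C)[C@H:8]1C`

`C[C:2](C)=[N+:5]=[N-:6].C/[CH:1]=[CH:8]/CO>>C[C:2]1(C)[N:5]=[N:6][C@@H:1](C)[C@@H:8]1CO`

As drawn, from left to right, either reaction is a 1,3-dipolar cycloaddition of a diazo compound to an alkene.

The methyl member and the hydroxymethyl member differ in one group, the one on C8: that group is methyl in the methyl member and hydroxymethyl in the hydroxymethyl member, whose oxygen stands two bonds from C8. The diazo partner is the same in each: C2 carries two methyl groups and a double bond to N5, N5 has a positive formal charge and a double bond to the terminal N6, and N6 has a negative formal charge. In the alkene partner, C1 and C8 are joined by a double bond, with a methyl group on C1 and the varied group on C8, trans to each other. In each reaction two bonds form, C2-C8 and N6-C1, and no bond breaks outright: C2-N5 drops to a single bond, and so does C8-C1. The varied group therefore stands on an atom that gains a bond. Each product is a five-membered ring of three carbons and two nitrogens, with a double bond between the nitrogens. Its ring atoms run C2, N5, N6, C1, C8 and back to C2; C2 holds the two methyl groups, C1 a methyl group and a hydrogen, and C8 a hydrogen and the varied group.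

The zero of both barriers is the separated molecules; one set of geometries, from the gas phase, serves both media; a gap is called only where it is larger than 1.0 kcal/mol; all barriers here are electronic energies from one level, B3LYP-D3(BJ)/def2-SVP.

The methyl member's barrier stands at 12.2 kcal/mol and the hydroxymethyl member's at 10.5 kcal/mol in the gas phase; the hydroxymethyl member's is the lower by 1.7 kcal/mol.

In a conductor-like polarizable continuum model of toluene, the methyl member has a barrier of 12.7 kcal/mol and the hydroxymethyl member one of 11.5 kcal/mol; the hydroxymethyl member's is the lower by 1.2 kcal/mol.

The methyl member's barrier moves by +0.5 kcal/mol from the gas phase to the conductor-like model of toluene, the hydroxymethyl member's by +1.0 kcal/mol; taken as the hydroxymethyl member's barrier less the methyl member's, the gap is -1.7 kcal/mol in the gas phase and -1.2 kcal/mol in the conductor-like model of toluene, a move of 0.5 kcal/mol.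

Among 123 counted pairs that 142 reactions of the class form, a barrier's move has a median size of 0.5 kcal/mol, a gap's move one of 0.3 kcal/mol, and eight of ten gaps move by no more than 0.6 kcal/mol; counted over the 102 pairs whose gap is called in the gas phase: the same order in the conductor-like model of toluene in 101, the other order in none, too close to call in 1; this pair is among those counted.

For a further pair of this class, carry the gap over from the gas phase to the conductor-like model of toluene unchanged and allow 0.6 kcal/mol, which covers eight cases of ten; against a gap's 0.3 kcal/mol, a barrier's own median move is 0.5 kcal/mol: more, but not twice as much; what is counted is what the change of medium does to a pair's gap, not the error of the continuum model.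

The gap of this pair moves by 0.5 kcal/mol, which lies within the 0.6 kcal/mol that covers eight cases of ten; and the order stands: the lower barrier is the hydroxymethyl member's in the gas phase and in the conductor-like model of toluene.

How often such an estimate holds was counted on some computed cases of the class; for further cases it may hold less often.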